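Faced with `c1ccc(OCCCc2ccccc2)c2c1oc(c([c:2]2[O-:4])[N+]([O-])=O)=O.[Br:5][CH2:1]c1ccc(cc1)F>>o1c(=O)c([N+]([O-])=O)[c:2]([O:4][CH2:1]c2ccc(cc2)F)c2c1cccc2OCCCc1ccccc1.[Br-:5]`, the forecaster thought that the anion would be a very poor nucleophile. The step is a substitution of halide by an aryloxide. In the drawing, O4 stands on C2 and carries the formal negative charge. The ring carbon beside C2 bears a nitro group, and the fused benzene ring carries a three-carbon chain that ends in a phenyl ring and is joined through oxygen. The other partner is a benzyl bromide with fluorine para to the methylene carbon C1. O4-C1 forms and C1-Br5 breaks.

The forecaster reasoned that the charge would be spread over the lactone ring and above all over the nitro group. It judged that this oxygen would be far less basic than a simple phenoxide. The forecaster argued that this anion might be about as stable as bromide, and that the reaction should have little driving force. It also reasoned that the large anion would lie against the fluorophenyl ring and the benzylic hydrogens before reaction. That contact would have to be partly given up at the saddle point. Benzylic conjugation should help the carbon centre, and the para fluorine should have small net effect. Even so, the forecaster expected a barrier above those of reactions with localised anions. With a weak nucleophile and little driving force, the transition state should be late and loose. The forecaster expected C1-Br5 to be stretched well beyond its normal length. O4-C1 should be much longer than a finished ether bond and should be substantially developed.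

How high is the climb for these two partners? A neural network potential named OrbMol v2 supplied the structures and energies. Energies are gas-phase electronic energy, measured from the two partners' complex, save where noted. For this anion and this bromide the calculation shows a barrier of 22.0 kcal/mol. The blind guess of 22.0 kcal/mol for the barrier came out right to the printed digit. The path started from one starting conformer.

Next come the bonds themselves. Wiberg bond orders and charges come from GFN2-xTB. The saddle point carries a bond order of 0.40 for O4-C1 at the saddle point and a bond order of 0.36 for C1-Br5. The link between the ring and the attacking oxygen appears there with a bond order of 1.36 for C2-O4. The three reacting atoms make an angle O4-C1-Br5 of 161° at the saddle point.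

And the lengths? The bromide on the left side of the drawing has C1-Br5 measuring 1.98 Å at the reactant end of the path, and the computed saddle point has C1-Br5 of length 2.67 Å at the saddle. The forecast of 2.42 Å for C1-Br5 lay 0.25 Å too short. The ether on the right side of the drawing shows O4-C1 at 1.48 Å at the path's end. The saddle point, for its part, shows O4-C1 measuring 1.90 Å in the transition state. The guess of 2.00 Å for O4-C1 came out 0.10 Å too long. The potential mimics ωB97M-V/def2-TZVPD.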